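`C=C/[CH:4]=[N+:1](/C)[O-:8].CO[C:6](C)=[CH2:9]>>C=C[C@H:4]1[N:1](C)[O:8][CH2:9][C@:6]1(C)OC`

`C=C/[CH:4]=[N+:1](/C)[O-:8].C[C:6](C(F)(F)F)=[CH2:9]>>C=C[C@H:4]1[N:1](C)[O:8][CH2:9][C@:6]1(C)C(F)(F)F`

Each of the two reactions drawn here, read from left to right, is a 1,3-dipolar cycloaddition of a nitrone to an alkene.

One group separates the two structures: the methoxy member has a methoxy group where the trifluoromethyl member has a trifluoromethyl group. The rest of the drawing is shared. In the nitrone, a vinyl group stands on C4, and C4 is doubly bonded to N1. N1 bears a methyl group and a formal positive charge, and O8, attached to N1, bears a formal negative charge. In the alkene, the methylene end C9 is doubly bonded to C6, which also bears a methyl group. The changed group sits on C6 itself, an atom that gains a bond in the reaction. Two bonds form: C4-C6 and O8-C9. No atom is lost from either molecule. C4-N1 drops to a single bond, and C6-C9 drops to a single bond. Each product is an isoxazolidine, with a five-membered ring running C4, N1, O8, C9, C6 and no formal charges. The vinyl group remains on C4 and the methyl group on N1 outside the ring bonds, and both C4 and C6 are drawn as stereocentres.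

Gaps of 1.0 kcal/mol or less are left uncalled; the numbers compared are electronic energies at B3LYP-D3(BJ)/def2-SVP; each structure is the one optimised in the gas phase, with the solvent model added by a single-point calculation; a barrier means, for both members, the height above the separated molecules.

The barriers in the gas phase are 20.4 kcal/mol for the methoxy member and 9.8 kcal/mol for the trifluoromethyl member: the two lie 10.6 kcal/mol apart, and the trifluoromethyl member has the lower barrier.

In a conductor-like polarizable continuum model of acetonitrile the calculation gives 24.6 kcal/mol for the methoxy member and 13.7 kcal/mol for the trifluoromethyl member; the trifluoromethyl member's is the lower by 10.9 kcal/mol.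

Between the gas phase and the conductor-like model of acetonitrile the two barriers move by +4.2 kcal/mol (the methoxy member) and +3.9 kcal/mol (the trifluoromethyl member); the gap, the trifluoromethyl member's barrier less the methoxy member's, goes from -10.6 kcal/mol to -10.9 kcal/mol: a move of 0.3 kcal/mol.

For the 348 pairs counted in this class, which 443 reactions make up, the sizes of the moves have these medians: 3.1 kcal/mol for a barrier, 0.5 kcal/mol for a gap; for eight of ten gaps the move is 1.0 kcal/mol or less; of the 252 pairs whose gap is called in the gas phase, the order in the conductor-like model of acetonitrile is the same in 222, the reverse in 2 and too close to call in 28; the class's count takes in this pair too.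

As for a further pair of this class, carry the gap over from the gas phase to the conductor-like model of acetonitrile unchanged and allow 1.0 kcal/mol, which covers eight cases of ten; against a gap's 0.5 kcal/mol, a barrier's own median move is 3.1 kcal/mol: twice as much or more; none of these numbers says how accurate the continuum model is.

Here the gap moves by 0.3 kcal/mol, which is within the allowance of 1.0 kcal/mol; the order of the two holds, with the trifluoromethyl member the lower in the gas phase as in the conductor-like model of acetonitrile.

How often such an estimate holds was counted on some computed cases of the class; for further cases it may hold less often.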